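Reading `O=[C:3]=[CH:6]Cl.CO[C:5](OC)=[CH2:8]>>CO[C:5]1(OC)[C:3](=O)[C@H:6](Cl)[CH2:8]1`, the bonds to make are C6-C8 and C3-C5, while C6-C3 and C5-C8 each drop to a single bond. The step drawn here, read from left to right, is a [2+2] cycloaddition of a ketene with an alkene to a cyclobutanone.

The ketene, `O=[C:3]=[CH:6]Cl`, is chloroketene: C3 is its middle carbon, double-bonded to oxygen on one side and to C6 on the other, and C6 carries the chlorine and one hydrogen. The alkene, `[CH2:8]=[C:5](OC)OC`, has its double bond between C5 and C8. C5 carries two methoxy groups, each attached through its oxygen, and C8 is a methylene end with two hydrogens. The product, `CO[C:5]1(OC)[CH2:8][C@@H:6](Cl)[C:3]1=O`, is a four-membered ring of C3, C5, C8 and C6. In that ring C3 is a ketone carbon, with the two methoxy groups on its neighbour C5 and the chlorine on its other neighbour C6. C8 is the ring methylene, lying between C5 and C6. C6 is a stereocentre, and the product is drawn as a single configuration at that carbon.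

Every barrier is taken from the separated molecules; nothing was optimised in a solvent model: the gas-phase geometries are kept, and the energy in such a model is computed on them as they are; one level serves throughout, B3LYP-D3(BJ)/def2-SVP, and the energies are electronic. This step has a barrier of 19.4 kcal/mol in the gas phase and one of 17.6 kcal/mol in a conductor-like polarizable continuum model of acetonitrile, a shift of -1.8 kcal/mol with the change of medium. In the class as counted, 72 steps, this change of medium moves the barrier by -3.5 kcal/mol in the median; -5.8 kcal/mol to -1.8 kcal/mol covers eight of ten steps; this step belongs to those counted and lies at the upper edge of that span. As for a further step of this class, the estimate of the barrier in the conductor-like model of acetonitrile is the value in the gas phase less 3.5 kcal/mol, plus or minus 2.3 kcal/mol (so far does the span reach from its median); the margin tells how well the one medium's barrier can stand in for the other's, nothing on the continuum model's accuracy; the margin of this class is larger than half of its median shift (2.3 kcal/mol against 3.5 kcal/mol): in eight of ten counted steps the barrier shifts the same way, by -5.8 kcal/mol at one end and -1.8 kcal/mol at the other. With this step's own numbers the rule reads 19.4 kcal/mol less 3.5 kcal/mol, or 15.9 kcal/mol, beside 17.6 kcal/mol computed in the conductor-like model of acetonitrile, so that 1.7 kcal/mol lies between the two, inside the margin; the barrier in the gas phase, left as it is, lies 1.8 kcal/mol from the value computed in the conductor-like model of acetonitrile.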